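`c1ccc([C:7](=[O:5])[N-:9][N+:1]#[C:6]c2ccoc2)cc1`

On the left of the step as drawn, a phenyl ring sits on the carbonyl carbon C7, and a furan ring sits on C6, bound through the ring carbon two atoms along from the furan oxygen. Between these two carbons stand two nitrogens, N9 and N1: `c1ccc([C:7](=[O:5])[N-:9][N+:1]#[C:6]c2ccoc2)cc1>>c1ccc(-[c:7]2[o:5][c:6](-c3ccoc3)[n:1][n:9]2)cc1`. As drawn, from left to right, this step is a ring closure of an N-acyl nitrile imine to a 1,3,4-oxadiazole.

The reactant is a single molecule with no net charge, and it has two formal charges: a negative charge on N9 and a positive charge on N1. N9 is bonded to C7 and to N1, and N1 is joined to C6 by a triple bond. C7 has three neighbours, the phenyl ring, N9 and O5, with a double bond to O5. C6 has two neighbours, N1 and the furan ring, and it carries no hydrogen. Read along the chain, O5, C7, N9, N1 and C6 are five atoms in sequence, with O5 and C6 at its two ends. The phenyl ring and the furan ring appear unaltered on both sides of the arrow, and the two nitrogens stay bonded to each other.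

One bond forms in this step, C6-O5, and it joins the two ends of the chain. No bond breaks. Three other bonds change their order: the double bond C7-O5 and the triple bond C6-N1 each drop in order, while N9-C7, a single bond in the reactant, gains double-bond character. The product has a new five-membered ring with two nitrogens and one oxygen among its atoms. In it O5 is bonded to both C6 and C7, C6 bears the furan ring, C7 bears the phenyl ring, and the formal charges on N9 and N1 are gone.

Barriers from the reactant at its lowest located minimum, in electronic energy, in the gas phase, on geometries optimised at B3LYP-D3(BJ)/def2-SVP. 8.1 kcal/mol at M06-2X/def2-TZVP, 4.5 kcal/mol at ωB97M-V/def2-TZVP: this step's barrier moves by -3.6 kcal/mol between the two. Among the 44 steps of its class computed alike the median move is -3.3 kcal/mol; between -3.6 kcal/mol and -3.2 kcal/mol lie eight of ten: this step lies at the lower edge of that span. The barrier at M06-2X/def2-TZVP with the class's median added came within 0.3 kcal/mol of the barrier at ωB97M-V/def2-TZVP in eight of ten or more of these steps: allow for as much on a next step of the class. Tried on this step: 4.8 kcal/mol expected, 4.5 kcal/mol found at ωB97M-V/def2-TZVP: off by 0.3 kcal/mol, inside the allowance.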